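Two bonds have to be made and one broken in `[CH2:8]=[O+:7][O-:2].FC(F)(F)C1(C(F)(F)F)CCC([OH:3])CC1>>FC(F)(F)C1(C(F)(F)F)CCC([O:3][CH2:8][O:7][OH:2])CC1`: C8-O3 forms, O2-H3 forms and O3-H3 breaks. The step drawn here, read from left to right, is an addition of the O-H bond of a single water or alcohol molecule across a carbonyl oxide, computed in the gas phase. In the carbonyl oxide `[CH2:8]=[O+:7][O-:2]`, a chain runs from the methylene carbon C8 through O7, which bears the formal positive charge, to the terminal O2, which bears the formal negative charge. The alcohol `[OH:3]C1CCC(C(F)(F)F)(C(F)(F)F)CC1` is built on a six-membered carbon ring, and two trifluoromethyl groups stand on the ring carbon opposite the one that bears the hydroxyl group. O3 and H3 make up that hydroxyl group. In the drawn product `FC(F)(F)C1(C(F)(F)F)CCC([O:3][CH2:8][O:7][OH:2])CC1`, O3 is bonded to C8, C8 to O7, O7 to O2 and O2 to the former H3, and the formal charges are gone. Read from the drawing, C8-O7 drops to a single bond. H3 thus moves from O3 to O2, and O3 joins C8. The ring and both trifluoromethyl groups appear unchanged on the right, C8 carries two hydrogens on both sides of the arrow, and O7 stays bonded to O2. The drawing leaves open how high the path climbs, where its summit lies and how the bonds to H3 change.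

What follows is electronic energy at B3LYP-D3(BJ)/def2-SVP in the gas phase, with each barrier counted from the complex of the two partners, wherever nothing else is named. Bond orders are Wiberg bond orders in the IAO basis and charges are IAO charges. The atoms to look at along the path are C8, O3, O2 and H3. At 25% of the stretch of the path in which the bonds change, the electronic energy at B3LYP-D3(BJ)/def2-SVP in the gas phase is 3.6 kcal/mol above the complex of the two partners, with C8-O3 at 2.09 Å (bond order 0.28), O2-H3 at 1.59 Å (0.20), O3-H3 at 1.03 Å (0.67). Where does the transition state lie? The transition state lies at 29% of the stretch of the path in which the bonds change. The calculation puts this saddle point at a barrier of 3.7 kcal/mol at B3LYP-D3(BJ)/def2-SVP in the gas phase, in electronic energy, above the complex of the two partners, beside a barrier of 3.0 kcal/mol at ωB97M-V/def2-TZVP//B3LYP-D3(BJ)/def2-SVP in the gas phase, in electronic energy, above the complex of the two partners. How far have the three bonds moved at that point? At the transition state the three forming and breaking bonds stand, on average, at 21% of their change in bond order; under 40% counts as early and over 60% as late, so it is early; the per cent of the stretch measures something else, the place on the way. Which of O2-H3 and O3-H3 has come further there? O2-H3 and O3-H3 are about equally far along at the transition state. Do the two bonds to H3 change one after the other, or as a pair? Along the path O2-H3 and O3-H3 change together. Where does each of the three bonds stand at the middle of its change? C8-O3 reaches half of its change at 43% of the stretch of the path in which the bonds change; O2-H3 reaches half of its change at 45% of that stretch; O3-H3 reaches half of its change at 45% of that stretch. The path has a single stage. The bonds to read once more are C8-O3, O2-H3 and O3-H3. At 95% of the stretch of the path in which the bonds change, the electronic energy at B3LYP-D3(BJ)/def2-SVP in the gas phase is 35.2 kcal/mol below the complex of the two partners, with C8-O3 at 1.42 Å (bond order 0.95), O2-H3 at 0.98 Å (0.79), O3-H3 at 1.81 Å (0.07). At 95% of that stretch the path is not yet at its end: the energy there lies 4.9 kcal/mol above the minimum at the product end of the path. The step as a whole has a -40.1 kcal/mol reaction energy at B3LYP-D3(BJ)/def2-SVP in the gas phase, in electronic energy, between the minima at the two ends of the path.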